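The question is how the step `CC(=O)[C:6](=[CH2:2])[CH2:5][O:7][C:1](C(F)(F)F)=[NH:4]>>CC(=O)[C:6]([CH2:2][NH:4][C:1](C(F)(F)F)=[O:7])=[CH2:5]` runs along its path and how high its barrier stands.

On the left, C1 bears the trifluoromethyl group, a double bond to N4 and a single bond to O7. O7 is joined to the methylene carbon C5, and C5 is joined to C6. C6 bears the acetyl group and a double bond to the methylene end C2. As drawn, N4-C2 forms and O7-C5 breaks. C1-O7 rises to a double bond, N4-C1 drops to a single bond, C5-C6 rises to a double bond and C6-C2 drops to a single bond. At the transition state the reacting atoms form a ring of six atoms in the chair shape.

As drawn, from left to right, this step is a [3,3]-sigmatropic rearrangement of an allylic imidate to an amide (the Overman type).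

The forecaster reasoned that the acetyl group on C6 would make the alkene electron-poor and open to the imidate nitrogen. It argued that the trifluoromethyl group on C1 should weaken the O7-C5 bond and encourage the rearrangement. Both effects should lower the barrier. The forecaster expected a large driving force, since a strong amide carbonyl would replace an imidate. It concluded that so exothermic a step should have an early transition state. With an electron-poor alkene and a good nitrogen nucleophile, N4-C2 should run somewhat ahead of O7-C5. The forecaster judged a separated ion pair implausible, and it expected both changes within one stage.

Turning to the calculation, the level is B3LYP-D3(BJ)/def2-SVP in the gas phase, the energies are given in electronic energy and a barrier is counted from the minimum at the reactant end of the path, unless something else is named. For the bonds, the bond orders are of Wiberg's kind, in the IAO basis and the charges are IAO charges.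

The two bonds to watch are N4-C2 and O7-C5. 2% of the way along the stretch of the path in which the bonds change, the electronic energy at B3LYP-D3(BJ)/def2-SVP in the gas phase lies 18.6 kcal/mol above the minimum at the reactant end of the path; N4-C2 measures 2.47 Å (bond order 0.06), O7-C5 measures 1.49 Å (0.85).

Where does the transition state lie? 41% of the stretch of the path in which the bonds change lies before the transition state.

How high does it stand? The climb to it comes out as a barrier of 34.0 kcal/mol at ωB97M-V/def2-TZVP//B3LYP-D3(BJ)/def2-SVP in the gas phase, in electronic energy, above the minimum at the reactant end of the path. Beside that stands a barrier of 30.9 kcal/mol at B3LYP-D3(BJ)/def2-SVP in the gas phase, in electronic energy, above the minimum at the reactant end of the path. The blind forecast of 26.0 kcal/mol for the barrier in electronic energy above the minimum at the reactant end of the path at B3LYP-D3(BJ)/def2-SVP in the gas phase came out 4.9 kcal/mol too low.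

Next, the bond orders at the saddle point. The blind forecast that the transition state would be early does not hold: at the transition state the two forming and breaking bonds stand, on average, at 42% of their change in bond order; under 40% counts as early and over 60% as late, so it is central; the per cent of the stretch measures something else, the place on the way.

Do N4-C2 and O7-C5 change together or one after the other? N4-C2 reaches half of its change at 50% of the stretch of the path in which the bonds change, and O7-C5 reaches half of its change at 42% of that stretch. The blind forecast that N4-C2 would change before O7-C5 along the path has the numbers leaning against it: they put O7-C5 ahead, though not by enough on every measure for a firm call.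

As for the course of the bonds as a whole, the forecast that the path would run in one stage holds: along the path the bonds change in one stage.

Then look at N4-C2 and O7-C5 once more. 75% of the way along the stretch of the path in which the bonds change, the electronic energy at B3LYP-D3(BJ)/def2-SVP in the gas phase lies 15.5 kcal/mol above the minimum at the reactant end of the path; N4-C2 measures 1.72 Å (bond order 0.80), O7-C5 measures 2.17 Å (0.12).

The point at 75% of that stretch is not the path's end: its energy stands 35.8 kcal/mol above the minimum at the product end of the path. The step carries a -20.3 kcal/mol reaction energy at B3LYP-D3(BJ)/def2-SVP in the gas phase, in electronic energy, between the minima at the two ends of the path.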